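Notes on this step, for later use. The one bond to make in `CC(C)(C)[C:6](=[CH2:3])[CH-:5][N+:9](C)=[CH2:1]>>CC(C)(C)[C:6]1=[CH:5][N:9](C)[CH2:1][CH2:3]1` is C1-C3, and no bond breaks outright. Around it the drawing rearranges: C6-C3 drops to a single bond, N9-C1 drops to a single bond, and C5-C6 rises to a double bond. The step drawn here, read from left to right, is a 1,5-electrocyclisation of a C-vinyl azomethine ylide.

Next, what sits on the reacting atoms. C1 and C3 are both methylene ends, and these are the two atoms that have to meet. C6 carries the tert-butyl group and N9 carries a methyl group. The formal charges stand on C5, negative, and on N9, positive. The product `CN1C=C(C(C)(C)C)CC1` carries no formal charges. That product holds a five-membered ring with one nitrogen and one carbon-carbon double bond in it.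

Note for later: bond orders are Wiberg bond orders in the IAO basis and charges are IAO charges, at B3LYP-D3(BJ)/def2-SVP. Open points: how long is the new bond at the saddle point, how far has it come by then, and where do its neighbours along the chain stand? What do the two methylene ends do in charge? Does the path pass through an intermediate? How high is the climb, and where does the step end?

Two distances frame the new bond: a C1-C3 distance of 2.50 Å at the transition state and a C1-C3 distance of 1.54 Å at the product end of the path. For the forming bond the optimised structure has C1-C3 with a bond order of 0.42 at the transition state, and C1-C3 has made 31% of its change in bond order. The neighbours along the chain stand at C6-C3 with a bond order of 1.44, N9-C1 with a bond order of 1.30 and C5-C6 with a bond order of 1.46. On the position of this point, the saddle point is early, and the path runs in one stage.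

Now the two closing ends. The calculation assigns them a charge of -0.35 e on C1 at the reactant end of the path and a charge of -0.37 e on C3. Then come a charge of -0.27 e on C1 at the transition state and a charge of -0.36 e on C3.

Last, the energies: what follows is electronic energy at PBE0-D3(BJ)/def2-SVP on geometries from B3LYP-D3(BJ)/def2-SVP in the gas phase wherever nothing else is named, with each barrier counted from the minimum at the reactant end of the path. The climb comes out as a barrier of 9.0 kcal/mol in electronic energy above the minimum at the reactant end of the path at PBE0-D3(BJ)/def2-SVP//B3LYP-D3(BJ)/def2-SVP in the gas phase. The ring closes with a -47.8 kcal/mol reaction energy in electronic energy between the minima at the two ends of the path at PBE0-D3(BJ)/def2-SVP//B3LYP-D3(BJ)/def2-SVP in the gas phase.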